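Read the groups off `C[CH:1]=[CH2:5].[H]/N=[C:9](/C)[OH:3]>>[H]/N=[C:9](/C)[C@@H:1](C)[CH2:5][OH:3]`: a methyl group sits on C1, next to the methylene end C5, and C9 carries a methyl group, the hydroxyl oxygen O3 and a doubly bonded nitrogen. A carbon-carbon bond forms, a carbon-oxygen bond forms, a carbon-oxygen bond breaks and a carbon-carbon double bond becomes a single bond: this step and the other members of its class, steps that start from two molecules, taken from a public data set and computed anew, share this pattern of bonds. Membership goes by the changing bonds and by which of them share an atom, not by what else the molecules bear; the largest member has 10 non-hydrogen atoms. What are the two molecules you have here? One is propene, with its double bond between C1 and C5, and C1 also holds one hydrogen. The other is the imidic acid tautomer of acetamide, in which the nitrogen bears one hydrogen and O3 bears another. Which bonds change, and between which atoms? C9-O3 breaks, C9-C1 forms at the end of the alkene that holds the methyl group, and O3-C5 forms at the methylene end. C1-C5 drops to a single bond. What do the reacting atoms make at the transition state? C9, C1, C5 and O3 make a ring of four atoms. And what is new in the product? You now find a new carbon-carbon bond from C9 to C1, and C5 bears the hydroxyl group. C1 is a stereocentre, drawn with one configuration. Geometries from B3LYP-D3(BJ)/def2-SVP; on them electronic energies in the gas phase, barriers from the separated molecules. Between B3LYP/def2-SVP and B3LYP-D3(BJ)/def2-SVP this step's barrier moves by -6.0 kcal/mol: from 67.7 kcal/mol to 61.7 kcal/mol. The 179 steps of its class computed alike show -6.4 kcal/mol in the median for that change, eight of ten between -8.1 kcal/mol and -5.2 kcal/mol: this step lies inside that span. What carries over to a next step computed alike is the barrier at B3LYP/def2-SVP plus the class's median, with an allowance of 1.7 kcal/mol, as an estimate of the barrier at B3LYP-D3(BJ)/def2-SVP: of the steps counted, eight of ten or more bear that out. Left as it stands, this step's 67.7 kcal/mol at B3LYP/def2-SVP lies 6.0 kcal/mol from its barrier at B3LYP-D3(BJ)/def2-SVP; with the median added the sum reads 61.3 kcal/mol and misses by 0.4 kcal/mol: within the allowance. This step is one of the 179 steps counted.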